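`C[C:4]1=[CH:6][CH:1]=[C:13](C2CC2)[CH2:9][CH2:7]1.[CH2:10]=[CH2:8]`

The question: what number is "the barrier" of the step below, and how does it change with the kind of energy and with the level of theory?

The ring of the first reactant has six carbons. C9 and C7 are its two saturated carbons; they are bonded to each other, C9 holds H9 and C7 holds H7. C9 stands next to C13, which bears the cyclopropyl group, and C7 stands next to C4, which bears the methyl group. The partner is ethene, with C10 and C8 joined by a double bond and no group on either carbon. The reaction as drawn is `C[C:4]1=[CH:6][CH:1]=[C:13](C2CC2)[CH2:9][CH2:7]1.[CH2:10]=[CH2:8]>>C[c:4]1[cH:6][cH:1][c:13](C2CC2)[cH:9][cH:7]1.[CH3:10][CH3:8]`. The step drawn here, read from left to right, is a transfer of two hydrogens from a dihydroarene to an alkene, drawn as one step. The H9-C9 and C7-H7 bonds break, the H9-C10 and H7-C8 bonds form, C10-C8 drops to a single bond and C9-C7 gains double-bond character.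

How high does the saddle point stand above the separated molecules? How does that height shift from one kind of energy to the next? How does it shift from one level of theory to the next on the same geometries? And where does the step end?

Energies are given in electronic energy at ωB97M-V/def2-TZVP//B3LYP-D3(BJ)/def2-SVP in the gas phase and a barrier is counted from the separated molecules, unless something else is named. The calculation finds a barrier that comes to 33.9 kcal/mol above the separated molecules, in electronic energy at ωB97M-V/def2-TZVP//B3LYP-D3(BJ)/def2-SVP in the gas phase.

The kinds of energy come next, starting from that bare figure. Zero-point energy is the vibrational energy that every molecule retains in its lowest quantum state. With this term the step has a barrier that comes to 31.5 kcal/mol above the separated molecules, in electronic energy with zero-point energy at ωB97M-V/def2-TZVP//B3LYP-D3(BJ)/def2-SVP in the gas phase. Next on the ladder comes a barrier that comes to 30.5 kcal/mol above the separated molecules, in enthalpy at ωB97M-V/def2-TZVP//B3LYP-D3(BJ)/def2-SVP in the gas phase. The following rung is a barrier that comes to 42.4 kcal/mol above the separated molecules, in free energy (harmonic, 1 atm) at ωB97M-V/def2-TZVP//B3LYP-D3(BJ)/def2-SVP in the gas phase. A separate treatment of the low modes brings a barrier that comes to 42.7 kcal/mol above the separated molecules, in free energy (low modes after Grimme, 1 atm) at ωB97M-V/def2-TZVP//B3LYP-D3(BJ)/def2-SVP in the gas phase. The other standard state remains, and the harmonic treatment there has a barrier that comes to 40.5 kcal/mol above the separated molecules, in free energy (harmonic, 1 M) at ωB97M-V/def2-TZVP//B3LYP-D3(BJ)/def2-SVP in the gas phase. The treatment of the low modes there has a barrier that comes to 40.9 kcal/mol above the separated molecules, in free energy (low modes after Grimme, 1 M) at ωB97M-V/def2-TZVP//B3LYP-D3(BJ)/def2-SVP in the gas phase.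

Now the levels of theory. Keeping the structures of the saddle point and of the minima on both sides as B3LYP-D3(BJ)/def2-SVP gave them, the barrier in electronic energy above the separated molecules in the gas phase is 23.0 kcal/mol at B3LYP-D3(BJ)/def2-SVP, 24.8 kcal/mol at B3LYP-D3(BJ)/6-31G(d), 31.7 kcal/mol at M06-2X/6-311+G(d,p), 27.2 kcal/mol at ωB97X-D/def2-SVP and 33.9 kcal/mol at ωB97M-V/def2-TZVP. The geometry's own level serves as the reference for three shifts. In the first, set against B3LYP-D3(BJ)/def2-SVP, B3LYP-D3(BJ)/6-31G(d)//B3LYP-D3(BJ)/def2-SVP raises the barrier, counted from the separated molecules, by 1.8 kcal/mol; both barriers are in electronic energy in the gas phase. In the second, set against B3LYP-D3(BJ)/def2-SVP, M06-2X/6-311+G(d,p)//B3LYP-D3(BJ)/def2-SVP raises the barrier, counted from the separated molecules, by 8.7 kcal/mol; both barriers are in electronic energy in the gas phase. In the third, set against B3LYP-D3(BJ)/def2-SVP, ωB97X-D/def2-SVP//B3LYP-D3(BJ)/def2-SVP raises the barrier, counted from the separated molecules, by 4.2 kcal/mol; both barriers are in electronic energy in the gas phase.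

The step ends with a -37.9 kcal/mol reaction energy between the minima at the two ends of the path, in electronic energy at ωB97M-V/def2-TZVP//B3LYP-D3(BJ)/def2-SVP in the gas phase. The same path shows a -40.6 kcal/mol reaction energy between the minima at the two ends of the path, in electronic energy at B3LYP-D3(BJ)/def2-SVP in the gas phase.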